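`Br[C:4]1=[CH:6][C:7](=[O:1])[C:2](=[O:9])[O:8]1`

A: Start with the ring. As drawn, it has five atoms. Bromine sits on C4, and C4 carries a double bond to C6. O8 links C4 to C2. C2 carries O9 and C7 carries O1, and these two carbonyl carbons are bonded to each other.

B: And what does the step do to that ring?

A: The reaction runs `Br[C:4]1=[CH:6][C:7](=[O:1])[C:2](=[O:9])[O:8]1>>Br[C:4]([CH:6]=[C:7]=[O:1])=[O:8].[C-:2]#[O+:9]`.

B: The step drawn here, read from left to right, is a loss of carbon monoxide from a furan-2,3-dione to an alpha-oxoketene.

A: Read the bonds off the two sides. O8-C2 breaks and C2-C7 breaks, so C2 leaves with O9. O8-C4 rises to a double bond, C7-C6 rises to a double bond, C2-O9 rises to a triple bond, and C6-C4 drops to a single bond.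

B: How high is the saddle point of this step? Several numbers can be quoted for it. Which kind of energy do we take, and where does the count start?

A: We need a convention before any number. What follows is electronic energy at ωB97M-V/def2-TZVP on geometries from B3LYP-D3(BJ)/def2-SVP in the gas phase wherever nothing else is named, with each barrier counted from the reactant at its lowest located minimum. On that convention the step faces a barrier in electronic energy above the reactant at its lowest located minimum at ωB97M-V/def2-TZVP//B3LYP-D3(BJ)/def2-SVP in the gas phase that comes to 18.2 kcal/mol.

B: What happens to that number once zero-point energy enters?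

A: The calculation finds a barrier in electronic energy with zero-point energy above the reactant at its lowest located minimum at ωB97M-V/def2-TZVP//B3LYP-D3(BJ)/def2-SVP in the gas phase that comes to 15.7 kcal/mol.

B: And enthalpy? What is that quantity, strictly?

A: The enthalpy of activation is the difference in heat content between the saddle point and the reactant at constant pressure, with zero-point and thermal terms included. This step carries a barrier in enthalpy above the reactant at its lowest located minimum at ωB97M-V/def2-TZVP//B3LYP-D3(BJ)/def2-SVP in the gas phase that comes to 16.4 kcal/mol.

B: And the next one along?

A: Next comes a barrier in free energy (harmonic, 1 atm) above the reactant at its lowest located minimum at ωB97M-V/def2-TZVP//B3LYP-D3(BJ)/def2-SVP in the gas phase that comes to 14.6 kcal/mol.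

B: Where does it stand if the low modes get their own treatment?

A: That treatment brings a barrier in free energy (low modes after Grimme, 1 atm) above the reactant at its lowest located minimum at ωB97M-V/def2-TZVP//B3LYP-D3(BJ)/def2-SVP in the gas phase that comes to 14.9 kcal/mol.

B: And with the other standard state?

A: The two counterparts are a barrier in free energy (harmonic, 1 M) above the reactant at its lowest located minimum at ωB97M-V/def2-TZVP//B3LYP-D3(BJ)/def2-SVP in the gas phase that comes to 14.6 kcal/mol and a barrier in free energy (low modes after Grimme, 1 M) above the reactant at its lowest located minimum at ωB97M-V/def2-TZVP//B3LYP-D3(BJ)/def2-SVP in the gas phase that comes to 14.9 kcal/mol.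

B: Each of these counts from the reactant at its lowest located minimum. Does the minimum at the reactant end of the path give a starting point of its own?

A: It does, and the count from there is a barrier in electronic energy above the minimum at the reactant end of the path at ωB97M-V/def2-TZVP//B3LYP-D3(BJ)/def2-SVP in the gas phase that comes to 18.2 kcal/mol.

B: Where does the step lead?

A: The step has a reaction energy of 0.2 kcal/mol in electronic energy between the minima at the two ends of the path at ωB97M-V/def2-TZVP//B3LYP-D3(BJ)/def2-SVP in the gas phase. The same path has a reaction energy of 4.7 kcal/mol in electronic energy between the minima at the two ends of the path at B3LYP-D3(BJ)/def2-SVP in the gas phase.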